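`FC(F)(F)[C:3](=[CH2:9])[CH-:8][N+:2]#[C:4]c1ccccc1`

C4-C9 is the one bond I have to make in `FC(F)(F)[C:3](=[CH2:9])[CH-:8][N+:2]#[C:4]c1ccccc1>>FC(F)(F)[C:3]1=[CH:8][N:2]=[C:4](c2ccccc2)[CH2:9]1`. No drawn bond breaks outright. C3-C9 drops to a single bond. C8-C3 rises to a double bond. C4-N2 is drawn triple on the left and double on the right. C8-N2 is drawn single on both sides. The left side puts a formal plus on N2 and a formal minus on C8, and the right side carries neither. C4 bears the phenyl ring, C3 bears the trifluoromethyl group, and C9 is a methylene end. The product is a five-membered ring. The step drawn here, read from left to right, is a 1,5-electrocyclisation of a C-vinyl nitrile ylide.

My questions are plain. How long is C4-C9 at the saddle point? How far has each bond moved there? Does charge shift at the two ends of the new bond? How high is the climb, and where does the step end?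

I start with the geometry. The optimised saddle point has C4-C9 measuring 2.45 Å at the transition state, against C4-C9 measuring 1.52 Å at the product end of the path. For the next questions I fix my terms: charges are IAO charges and bond orders are Wiberg bond orders in the IAO basis, at B3LYP-D3(BJ)/def2-SVP. C4-C9 stands at 25% of its change in bond order at the transition state. I take that as my marker on the path: the saddle point is early. The same structure carries a C3-C9 bond order of 1.53 at the transition state and a C8-C3 bond order of 1.31. In the nitrogen part I read a C4-N2 bond order of 1.88 and a C8-N2 bond order of 1.40.

Now the charges. The calculation has a charge of -0.03 e on C4 at the reactant end of the path and a charge of 0.05 e on C4 at the transition state. At the other end I find a charge of -0.30 e on C9 at the reactant end of the path and a charge of -0.32 e on C9 at the transition state.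

Is there anything between the two ends of the path? The path has a single stage.

I turn to the height. Unless something else is named, an energy here is an electronic energy at ωB97M-V/def2-TZVP on geometries from B3LYP-D3(BJ)/def2-SVP in the gas phase and a barrier is counted from the reactant at its lowest located minimum. The calculation gives an 8.9 kcal/mol barrier at ωB97M-V/def2-TZVP//B3LYP-D3(BJ)/def2-SVP in the gas phase, in electronic energy, above the reactant at its lowest located minimum. Does a continuum medium change the picture? The barrier, counted from the reactant at its lowest located minimum, moves by 0.2 kcal/mol on the way from the gas phase into the SMD (solvation model based on density) continuum model of acetonitrile, at B3LYP-D3(BJ)/def2-SVP, in electronic energy: the two values count as about the same.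

Where does the step end? I close it with the computed figure, a reaction energy of -52.7 kcal/mol at ωB97M-V/def2-TZVP//B3LYP-D3(BJ)/def2-SVP in the gas phase, in electronic energy, between the reactant and the product, each at its lowest located minimum.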